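The question is what happens, bond by bond, in the step `C[C:1](C)(/[CH:2]=[CH:3]/C1CCCC1)[S:8][C:9]#[N:6]>>C[C:1](C)=[CH:2][C@H:3](C1CCCC1)[N:6]=[C:9]=[S:8]`, and how high its barrier stands. C1 carries two methyl groups and the sulfur atom S8. Next to it stands C2, which is double-bonded to C3, and C3 bears a cyclopentyl group. S8 is joined to C9, and C9 is triple-bonded to N6. As drawn, N6-C3 forms and S8-C1 breaks. In the drawn product, C1-C2 rises to a double bond, C2-C3 drops to a single bond, C9-N6 drops to a double bond and C9-S8 rises to a double bond.

As drawn, from left to right, this step is a [3,3]-sigmatropic rearrangement of an allylic cyanate or thiocyanate to an isocyanate or isothiocyanate.

From these structures one would expect a single smooth stage with one transition state and no intermediate. The forecaster reasoned that the two alkyl groups on the tertiary centre C1 would stabilise developing positive character. It reasoned that the thiocyanate group would leave easily and that the nitrogen end would attack C3 from a long distance. The forecaster concluded that S8-C1 should stretch ahead of N6-C3. The forecaster argued that tertiary substitution at C1 would lower the cost of breaking S8-C1 and that this cost would decide the height of the barrier. The transition state was expected to be central despite that imbalance.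

From here on, energies are given in electronic energy at B3LYP-D3(BJ)/def2-SVP in the gas phase and a barrier is counted from the minimum at the reactant end of the path, unless something else is named, and by bond order is meant the Wiberg bond order in the IAO basis, by charge the IAO charge.

Look at the bonds N6-C3 and S8-C1: 24% into the stretch of the path in which the bonds change, the electronic energy at B3LYP-D3(BJ)/def2-SVP in the gas phase stands at 9.5 kcal/mol above the minimum at the reactant end of the path; N6-C3 is 2.68 Å long (bond order 0.06), S8-C1 is 2.38 Å long (0.51).

Where does the transition state lie? The transition state lies at 56% of the stretch of the path in which the bonds change.

For this saddle the computed result is a 22.0 kcal/mol barrier in electronic energy above the minimum at the reactant end of the path at ωB97M-V/def2-TZVP//B3LYP-D3(BJ)/def2-SVP in the gas phase, beside a 13.3 kcal/mol barrier in electronic energy above the minimum at the reactant end of the path at B3LYP-D3(BJ)/def2-SVP in the gas phase. The blind forecast of 26.0 kcal/mol for the barrier in electronic energy above the minimum at the reactant end of the path at B3LYP-D3(BJ)/def2-SVP in the gas phase proved 12.7 kcal/mol too high.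

Concerning the place of the saddle on the way, the blind forecast that the transition state would be central holds: early or late is judged here by the bond orders: on average the two forming and breaking bonds have come 50% of their way at the transition state (early under 40%, late over 60%), which makes it central; the place on the way, in per cent of the stretch, is a second measure.

Do N6-C3 and S8-C1 change together or one after the other? The blind forecast that S8-C1 would change before N6-C3 along the path holds: along the path S8-C1 changes before N6-C3. S8-C1 reaches half of its change at 32% of the stretch of the path in which the bonds change, and N6-C3 reaches half of its change at 73% of that stretch. At the transition state, S8-C1 is further along than N6-C3.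

The blind forecast that the path would run in one stage holds: along the path the bonds change in one stage.

Back at the bonds N6-C3 and S8-C1, 98% into the stretch of the path in which the bonds change, the electronic energy at B3LYP-D3(BJ)/def2-SVP in the gas phase stands at 1.3 kcal/mol below the minimum at the reactant end of the path; N6-C3 is 1.53 Å long (bond order 0.86), S8-C1 is 3.13 Å long (0.01).

At 98% of that stretch the path is not yet at its end: the energy there lies 10.2 kcal/mol above the minimum at the product end of the path. The calculation gives a reaction energy of -11.5 kcal/mol in electronic energy between the minima at the two ends of the path at B3LYP-D3(BJ)/def2-SVP in the gas phase. On the same geometries the more reliable ωB97M-V/def2-TZVP gives this step a reaction energy of -4.5 kcal/mol.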